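`[H]/[N:7]=[C:1](/N)[CH:9]=[C:3]=O`

Let us draw the ring in which the bonds change: N7, C1, C9 and C3, four atoms, and at the saddle point these four reacting atoms form that ring. We start from the open chain `[H]/[N:7]=[C:1](/N)[CH:9]=[C:3]=O`. N7 is the imine nitrogen and carries a hydrogen. C1 holds N7 by a double bond and also bears an amino group. C9 is the carbon with one hydrogen next to it, and C3 is the carbon at the end, doubly bonded both to C9 and to an oxygen. The two ends of the chain, N7 and C3, are not bonded.

Now the product, `N[C:1]1=[CH:9][C:3](=O)[NH:7]1`. Here N7-C3 forms as the new bond. Reading round the drawing, C9-C3 drops to a single bond, C1-C9 rises to a double bond, and C1-N7 drops to a single bond. The oxygen on C3 stays doubly bonded, the amino group stays on C1, and N7 keeps its hydrogen. One bond is made, three change their order, and none is broken.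

So we have a chain of four atoms that joins its own ends. How high is the saddle point above the open chain? Where does the closed form lie against it? And how much does each answer move when we keep the geometries and change the level?

We need a convention before any number goes on the board: energies are given in electronic energy at B3LYP-D3(BJ)/def2-SVP in the gas phase, unless something else is named, and a barrier is counted from the minimum at the reactant end of the path.

For the climb, the calculation gives a barrier of 22.1 kcal/mol in electronic energy above the minimum at the reactant end of the path at B3LYP-D3(BJ)/def2-SVP in the gas phase. For the two ends of the path, it gives a reaction energy of 5.5 kcal/mol in electronic energy between the minima at the two ends of the path at B3LYP-D3(BJ)/def2-SVP in the gas phase.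

Next we go to the closest relative among the names on our list. Here the calculation gives a barrier of 22.3 kcal/mol in electronic energy above the minimum at the reactant end of the path at B3LYP/def2-SVP//B3LYP-D3(BJ)/def2-SVP in the gas phase. Beside it stands a reaction energy of 4.9 kcal/mol in electronic energy between the minima at the two ends of the path at B3LYP/def2-SVP//B3LYP-D3(BJ)/def2-SVP in the gas phase. Setting the two side by side, at B3LYP-D3(BJ)/def2-SVP, in electronic energy, the D3(BJ) dispersion term moves the barrier, counted from the minimum at the reactant end of the path, by 0.2 kcal/mol, which counts as about the same.

Now we turn to the next name on our list. On the same set of optimised structures the calculation gives a barrier of 25.5 kcal/mol in electronic energy above the minimum at the reactant end of the path at M06-2X/def2-TZVP//B3LYP-D3(BJ)/def2-SVP in the gas phase. Set against where we began, going from B3LYP-D3(BJ)/def2-SVP to M06-2X/def2-TZVP//B3LYP-D3(BJ)/def2-SVP, in electronic energy in the gas phase, raises the barrier, counted from the minimum at the reactant end of the path, by 3.4 kcal/mol. For the two minima the calculation gives a reaction energy of 5.8 kcal/mol in electronic energy between the minima at the two ends of the path at M06-2X/def2-TZVP//B3LYP-D3(BJ)/def2-SVP in the gas phase.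

One name remains. What does it make of the same saddle point? The calculation gives a barrier of 24.0 kcal/mol in electronic energy above the minimum at the reactant end of the path at ωB97M-V/def2-TZVP//B3LYP-D3(BJ)/def2-SVP in the gas phase. Between the open chain and the closed form it gives a reaction energy of 5.3 kcal/mol in electronic energy between the minima at the two ends of the path at ωB97M-V/def2-TZVP//B3LYP-D3(BJ)/def2-SVP in the gas phase. Against our starting level, going from B3LYP-D3(BJ)/def2-SVP to ωB97M-V/def2-TZVP//B3LYP-D3(BJ)/def2-SVP, in electronic energy in the gas phase, raises the barrier, counted from the minimum at the reactant end of the path, by 1.8 kcal/mol.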